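The drawn step, `C[C:10]1=[CH:11][C@@H:3]2[C:9](=O)[O:6][C@H:5]1[C:4](C(F)(F)F)=[CH:2]2>>C[c:10]1[cH:11][cH:3][cH:2][c:4](C(F)(F)F)[cH:5]1.O=[C:9]=[O:6]`, puts a methyl group on C10 and a trifluoromethyl group on C4, and both of these carbons are bonded to the bridgehead C5. That bridgehead also carries the ring oxygen O6. The other bridgehead, C3, carries the carbonyl carbon C9 and has C11 and C2 beside it, each with only a hydrogen. C9 and O6 make up the bridge between C3 and C5. Two bonds break, C3-C9 and C5-O6. The bridge leaves as `O=[C:9]=[O:6]`. Its O6-C9 bond rises to a double bond. What stays behind is `C[c:10]1[cH:11][cH:3][cH:2][c:4](C(F)(F)F)[cH:5]1`, a benzene ring with its methyl and trifluoromethyl groups. C3-C11, C3-C2, C10-C5 and C5-C4 gain double-bond character in that ring. As drawn, from left to right, this step is a retro-Diels-Alder loss of carbon dioxide from the bicyclic adduct of a 2-pyrone and an alkyne.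

From these structures the forecaster reasoned that the step would run in one stage, with both bonds lengthening through a single transition state. The forecaster thought the gain of the benzene ring and of stable carbon dioxide would be a strong driving force, and it concluded that the transition state should be early. The forecaster judged C5-O6 the weaker and more polarizable bond, and it expected that bond to change earlier, with the stiffer C3-C9 following inside the same stage. The forecaster reasoned that stretching C5-O6 would let O6 begin to build the second double bond of carbon dioxide. The forecaster also guessed a figure for the barrier, and it reasoned that the gain of the benzene ring should help.

Now for the calculation. What follows is electronic energy at B3LYP-D3(BJ)/def2-SVP in the gas phase wherever nothing else is named, with each barrier counted from the minimum at the reactant end of the path. The bond orders are of Wiberg's kind, in the IAO basis. The two bonds to watch on the path are C3-C9 and C5-O6. At 24% of the stretch of the path in which the bonds change the electronic energy at B3LYP-D3(BJ)/def2-SVP in the gas phase is 13.9 kcal/mol above the minimum at the reactant end of the path, with C3-C9 at 1.68 Å (bond order 0.75), C5-O6 at 1.80 Å (0.62).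

Where does the transition state lie? The transition state lies at 36% of the stretch of the path in which the bonds change. The blind forecast that the transition state would be early does not hold: judged by how far the bond changes have come at the transition state, 40% on average (under 40% early, over 60% late), the transition state is central; the per cent of the stretch says where it lies on the way, which is another measure.

How high does the transition state stand? The climb comes out as a 20.7 kcal/mol barrier in electronic energy above the minimum at the reactant end of the path at ωB97M-V/def2-TZVP//B3LYP-D3(BJ)/def2-SVP in the gas phase. Right beside it stands a 16.1 kcal/mol barrier in electronic energy above the minimum at the reactant end of the path at B3LYP-D3(BJ)/def2-SVP in the gas phase. The blind forecast of 27.0 kcal/mol for the barrier in electronic energy above the minimum at the reactant end of the path at B3LYP-D3(BJ)/def2-SVP in the gas phase lies 10.9 kcal/mol over the calculated value.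

Do C5-O6 and C3-C9 change together or one after the other? At the transition state, C5-O6 is further along than C3-C9. C5-O6 is half changed at 36% of the stretch of the path in which the bonds change, and C3-C9 is half changed at 49% of that stretch. On the sequence, the blind forecast that C5-O6 would change before C3-C9 along the path has the numbers leaning its way: they put C5-O6 ahead, though not by enough on every measure for a firm call. As for the shape of the path, the forecast that the path would run in one stage holds: the path has a single stage.

Then the same two bonds, C3-C9 and C5-O6, are the ones to read again. At 94% of the stretch of the path in which the bonds change the electronic energy at B3LYP-D3(BJ)/def2-SVP in the gas phase is 20.8 kcal/mol below the minimum at the reactant end of the path, with C3-C9 at 2.35 Å (bond order 0.09), C5-O6 at 2.33 Å (0.03). The point at 94% of that stretch is not the path's end: its energy stands 31.1 kcal/mol above the minimum at the product end of the path. The step comes with a reaction energy of -51.9 kcal/mol in electronic energy between the minima at the two ends of the path at B3LYP-D3(BJ)/def2-SVP in the gas phase.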